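Which bonds have to be made and which broken in `CCOC(=O)[CH2:4][C:3](C)(C)[Se@:1](C)=[O:5]>>CCOC(=O)[CH:4]=[C:3](C)C.C[Se:1][OH:5]`? H4-O5 forms, while H4-C4 and C3-Se1 break. C4-C3 rises to a double bond, and the selenium-oxygen bond, drawn double on the left, is drawn single on the right.

The step drawn here, read from left to right, is a selenoxide syn elimination.

What stands on the left? A single molecule, `CCOC(=O)[CH2:4][C:3](C)(C)[Se@:1](C)=[O:5]`: an ethyl ester with selenium attached to its carbon chain. That chain holds C4 and C3 in a row beyond the carbonyl carbon of the ester group, and Se1 is attached to C3. Se1 also carries a methyl group and O5, and the drawing specifies its configuration as a stereocentre.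

What stands on the right? Two molecules. The first, `CCOC(=O)[CH:4]=[C:3](C)C`, is again an ethyl ester, with the double bond C4-C3 next to its carbonyl group. The second, `C[Se:1][OH:5]`, holds Se1 with a methyl group on it and O5 attached, and O5 carries the former H4.

What sits at the reacting atoms? C4 bears the ester group and two hydrogens, H4 among them. C3 bears two methyl groups. H4 and Se1 stand on neighbouring carbons, C4 and C3. On the left, O5 is bonded to Se1 alone.

Both reaction energies are taken between the separate, relaxed molecules of the two sides, the reactant side's energy being taken off the product side's; energies, geometries and harmonic frequencies alike come from B3LYP-D3(BJ)/def2-SVP, gas phase; in this class one molecule becomes two; each species counts as an ideal gas at 1 atm, 298.15 K. This step has an electronic reaction energy of -1.1 kcal/mol; in free energy it stands at -17.1 kcal/mol: a correction of -16.0 kcal/mol. One molecule ends as two, so vibration has turned into free motion: the entropy term alone comes to -14.6 kcal/mol; the rest of the correction, -1.4 kcal/mol, is zero-point energy and thermal enthalpy. Across all classes, over 8,144 computed steps in which one molecule becomes two (none larger than 24 non-hydrogen atoms), the median of the corrections is -15.1 kcal/mol and four in five fall between -17.1 kcal/mol and -13.3 kcal/mol; a step of an unknown class can go by this: take 15.1 kcal/mol off its electronic reaction energy, give or take 2.0 kcal/mol. That margin comes from the steps counted, most of which lose a small molecule, and does not hold for every class: many steps that split a molecule take off about 18 kcal/mol. The 106 steps counted for this class have their median correction at -15.1 kcal/mol, and four in five of the corrections lie between -16.4 kcal/mol and -14.1 kcal/mol; the step told here stands inside that range. With the class known, take 15.1 kcal/mol off a further step's electronic reaction energy to get the one in free energy, with a margin of 1.3 kcal/mol, that range's farthest reach from its median; neither margin says how accurate a reaction energy is at this level: each measures the spread of the correction. On this step, by the count of molecules alone, -1.1 kcal/mol less 15.1 kcal/mol gives -16.2 kcal/mol, 0.9 kcal/mol from the computed -17.1 kcal/mol: inside the count's margin of 2.0 kcal/mol. The class's rule on this step: -1.1 kcal/mol less 15.1 kcal/mol gives -16.2 kcal/mol, 0.9 kcal/mol from the computed -17.1 kcal/mol, inside the class's margin of 1.3 kcal/mol; on this step neither rule is the closer.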